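Which groups sit on the reacting atoms of `[CH:1]#[N+:4][O-:5].CC[C:8]#[C:6]C(=O)OC>>CC[c:8]1[cH:1][n:4][o:5][c:6]1C(=O)OC`?

The step drawn here, read from left to right, is a 1,3-dipolar cycloaddition of a nitrile oxide to an alkyne.

In the nitrile oxide `[CH:1]#[N+:4][O-:5]`, C1 carries one hydrogen and is triply bonded to N4. N4 bears a formal positive charge and O5 a formal negative charge. In the alkyne `CC[C:8]#[C:6]C(=O)OC`, C8 carries an ethyl group and C6 a methyl ester group, attached through its carbonyl carbon. C8-C6 is the triple bond of this molecule.

Which bonds are new on the product side? There are two. C1-C8 forms between the hydrogen-bearing carbon of the nitrile oxide and the ethyl-bearing carbon of the alkyne. O5-C6 forms between the oxygen of the nitrile oxide and the ester-bearing carbon of the alkyne.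

What is gone? As drawn, no pair of bonded atoms comes apart. Neither triple bond of the reactants stands in the product, where each of those two pairs of atoms is joined within the ring. The formal charges on N4 and O5 are gone as well.

What is the product? It is one molecule, the isoxazole `CC[c:8]1[cH:1][n:4][o:5][c:6]1C(=O)OC`, with a five-membered ring of C1, N4, O5, C6 and C8.

The energies are electronic, in the gas phase; the two levels differ in how the energy is computed, not in the structures: the geometries are those of B3LYP-D3(BJ)/def2-SVP; a reaction energy is the difference between the separate, relaxed molecules of the two sides. This step's reaction energy is -76.3 kcal/mol at B3LYP/def2-SVP and -82.3 kcal/mol at B3LYP-D3(BJ)/def2-SVP: the reaction energy shifts by -6.0 kcal/mol. In this class, with 231 steps counted, the shift has its median at -7.0 kcal/mol; -8.5 kcal/mol to -5.4 kcal/mol holds eight of ten; this step, one of those counted, lies inside that span. For a further step in this class, take 7.0 kcal/mol off the value at B3LYP/def2-SVP, and the result estimates that step's reaction energy at B3LYP-D3(BJ)/def2-SVP; 1.6 kcal/mol is the margin, that span's farthest reach from its median; such a margin covers the move from one level to the other and says nothing of the error left at the second. This step by the rule: -76.3 kcal/mol less 7.0 kcal/mol comes to -83.3 kcal/mol, against -82.3 kcal/mol at B3LYP-D3(BJ)/def2-SVP, a gap of 1.0 kcal/mol, inside the margin.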